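`CC(=O)[N-:2][N+:7](C)=[CH2:1].COB(OC)[C:5]#[CH:9]>>COB(OC)[C:5]1=[CH:9][N:2](C(C)=O)[N:7](C)[CH2:1]1`

`CC(=O)[N-:2][N+:7](C)=[CH2:1].Fc1ccc([C:5]#[CH:9])cc1>>CC(=O)[N:2]1[N:7](C)[CH2:1][C:5](c2ccc(F)cc2)=[CH:9]1`

The two reactions drawn here belong to one class: read from left to right, each is a 1,3-dipolar cycloaddition of an azomethine imine to an alkyne.

The dimethoxyboryl member and the 4-fluorophenyl member start from the same azomethine imine. In this molecule, N2 carries an acetyl group and the formal negative charge, and it is bonded to N7. N7 carries a methyl group and the formal positive charge, and it is double-bonded to the methylene carbon C1. The partner in each member is a terminal alkyne, with C5 triple-bonded to C9 and one hydrogen on C9. In both reactions two bonds form: C1-C5 joins the methylene carbon to the substituted alkyne carbon, and N2-C9 joins the acetyl-bearing nitrogen to the alkyne carbon that carries the hydrogen. C1-N7 drops to a single bond, and C5-C9 goes from a triple to a double bond. No bond breaks outright, and the bond between the two nitrogens stays in place. The changed group sits on C5, an atom on which a new bond forms. In the dimethoxyboryl member, C5 is bonded to a boron atom bearing two methoxy groups; in the 4-fluorophenyl member, C5 is bonded to a benzene ring with a fluorine atom para to C5. Each product is a neutral five-membered ring of N2, N7, C1, C5 and C9, with C1 as its methylene carbon and the acetyl, methyl and varied groups on their original atoms.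

Which barrier is the lower is said only for gaps over 1.0 kcal/mol; every barrier below is an electronic energy at B3LYP-D3(BJ)/def2-SVP; both members' barriers are counted from the separated molecules; the geometries come from the gas phase for both media. The dimethoxyboryl member comes to a barrier of 4.0 kcal/mol in the gas phase, the 4-fluorophenyl member to one of 8.5 kcal/mol: the two lie 4.5 kcal/mol apart, and the dimethoxyboryl member has the lower barrier. For the dimethoxyboryl member the barrier in a conductor-like polarizable continuum model of toluene is 5.5 kcal/mol, for the 4-fluorophenyl member it is 10.0 kcal/mol; between the two lies a gap of 4.5 kcal/mol, the dimethoxyboryl member being the lower. Between the gas phase and the conductor-like model of toluene the two barriers move by +1.5 kcal/mol (the dimethoxyboryl member) and +1.5 kcal/mol (the 4-fluorophenyl member); the gap, the 4-fluorophenyl member's barrier less the dimethoxyboryl member's, stays at +4.5 kcal/mol: no move, to the tenth. Among 57 counted pairs that 70 reactions of the class form, a gap moves by 0.2 kcal/mol in the median where a barrier moves by 1.3 kcal/mol (sizes alone), and by 0.5 kcal/mol or less in eight pairs of ten; where the gap is called in the gas phase, in 42 pairs, the order holds in the conductor-like model of toluene in 38, turns in none and is too close to call in 4; the count holds this pair too. When a further pair of the class is taken up, take the gap in the gas phase as the estimate of the gap in the conductor-like model of toluene, usually to within 0.5 kcal/mol; a single barrier is another matter: its median move, 1.3 kcal/mol, is at least twice the gap's, 0.2 kcal/mol; these numbers leave aside how near the continuum model comes to the truth. Worked on this pair: a move of 0.0 kcal/mol, within the 0.5 kcal/mol that eight of ten keep; and the order stands: the lower barrier is the dimethoxyboryl member's in the gas phase and in the conductor-like model of toluene.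

How often such an estimate holds was counted on some computed cases of the class; for further cases it may hold less often.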